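Bonds to make and break, read off the drawing `C[C:5]1=[CH:8][CH:9]=[CH:4][S:1][C:7]1(C)C>>C[C:5](/[CH:8]=[CH:9]\[CH:4]=[S:1])=[C:7](C)C`: S1-C7 breaks, and no new bond forms anywhere. The ring as drawn has six atoms, S1, C4, C9, C8, C5 and C7, with two methyl groups on C7 and one on C5. Then the rest of the drawing: S1-C4, C7-C5 and C8-C9 each rises to a double bond, and C5-C8 and C9-C4 each drops to a single bond. As drawn, from left to right, this step is a six-electron ring opening of a 2H-thiopyran, in which the bond from sulfur to the saturated ring carbon breaks, to an open-chain thiocarbonyl compound with a cis middle double bond.

Where the structures come from, for later me: the saddle point and the minima on both sides were optimised at B3LYP-D3(BJ)/def2-SVP, and every other level in these notes is a single point on those geometries. The structures stay put throughout; only the energy evaluation differs. So, two open questions. How high is the saddle point above the reactant at the level that found it? And how far does that number differ at each of the other levels, with the reaction energy beside it?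

What follows is electronic energy at B3LYP-D3(BJ)/def2-SVP in the gas phase, with each barrier counted from the reactant at its lowest located minimum, wherever nothing else is named. Anchor number for these notes: the step has a barrier of 24.4 kcal/mol above the reactant at its lowest located minimum, in electronic energy at B3LYP-D3(BJ)/def2-SVP in the gas phase. For the product end, note a reaction energy that comes to 17.3 kcal/mol between the reactant and the product, each at its lowest located minimum, in electronic energy at B3LYP-D3(BJ)/def2-SVP in the gas phase.

I go through the single points by name, one functional after another, and within a functional one basis set after another. The opening entry gives a barrier of 23.1 kcal/mol above the reactant at its lowest located minimum, in electronic energy at B3LYP/6-31G(d)//B3LYP-D3(BJ)/def2-SVP in the gas phase. Its product end shows a reaction energy that comes to 11.8 kcal/mol between the reactant and the product, each at its lowest located minimum, in electronic energy at B3LYP/6-31G(d)//B3LYP-D3(BJ)/def2-SVP in the gas phase. Set against B3LYP-D3(BJ)/def2-SVP, B3LYP/6-31G(d)//B3LYP-D3(BJ)/def2-SVP lowers the barrier, counted from the reactant at its lowest located minimum, by 1.3 kcal/mol; both barriers are in electronic energy in the gas phase.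

The next entry returns a barrier of 24.6 kcal/mol above the reactant at its lowest located minimum, in electronic energy at B3LYP-D3(BJ)/def2-TZVP//B3LYP-D3(BJ)/def2-SVP in the gas phase. For the product end there, write down a reaction energy that comes to 16.1 kcal/mol between the reactant and the product, each at its lowest located minimum, in electronic energy at B3LYP-D3(BJ)/def2-TZVP//B3LYP-D3(BJ)/def2-SVP in the gas phase. Set against B3LYP-D3(BJ)/def2-SVP, B3LYP-D3(BJ)/def2-TZVP//B3LYP-D3(BJ)/def2-SVP moves the barrier, counted from the reactant at its lowest located minimum, by 0.2 kcal/mol: the two values count as about the same; both barriers are in electronic energy in the gas phase.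

Now a new functional, with two basis sets to get through. The calculation has a barrier of 30.6 kcal/mol above the reactant at its lowest located minimum, in electronic energy at M06-2X/6-31G(d)//B3LYP-D3(BJ)/def2-SVP in the gas phase. Beside it goes a reaction energy that comes to 19.2 kcal/mol between the reactant and the product, each at its lowest located minimum, in electronic energy at M06-2X/6-31G(d)//B3LYP-D3(BJ)/def2-SVP in the gas phase. Set against B3LYP-D3(BJ)/def2-SVP, M06-2X/6-31G(d)//B3LYP-D3(BJ)/def2-SVP raises the barrier, counted from the reactant at its lowest located minimum, by 6.2 kcal/mol; both barriers are in electronic energy in the gas phase.

Its second basis set brings a barrier of 30.4 kcal/mol above the reactant at its lowest located minimum, in electronic energy at M06-2X/6-311+G(d,p)//B3LYP-D3(BJ)/def2-SVP in the gas phase. The product end comes with a reaction energy that comes to 19.4 kcal/mol between the reactant and the product, each at its lowest located minimum, in electronic energy at M06-2X/6-311+G(d,p)//B3LYP-D3(BJ)/def2-SVP in the gas phase. Set against B3LYP-D3(BJ)/def2-SVP, M06-2X/6-311+G(d,p)//B3LYP-D3(BJ)/def2-SVP raises the barrier, counted from the reactant at its lowest located minimum, by 6.0 kcal/mol; both barriers are in electronic energy in the gas phase.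

One functional remains, with a single entry. Here the saddle point stands at a barrier of 29.9 kcal/mol above the reactant at its lowest located minimum, in electronic energy at ωB97X-D/6-311+G(d,p)//B3LYP-D3(BJ)/def2-SVP in the gas phase. The entry closes with a reaction energy that comes to 18.0 kcal/mol between the reactant and the product, each at its lowest located minimum, in electronic energy at ωB97X-D/6-311+G(d,p)//B3LYP-D3(BJ)/def2-SVP in the gas phase. Set against B3LYP-D3(BJ)/def2-SVP, ωB97X-D/6-311+G(d,p)//B3LYP-D3(BJ)/def2-SVP raises the barrier, counted from the reactant at its lowest located minimum, by 5.5 kcal/mol; both barriers are in electronic energy in the gas phase.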